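`C1CN(S(=O)(c2ccc(S(=O)(=O)N(CC)CC)cc2)=O)C[C@@H:1]([CH2:2]1)[C:4]([N:3]1[CH2:6]CS(C[CH2:7]1)(=O)=O)=[O:5]`

A central benzene ring carries two sulfonyl groups at opposite positions. One sulfonyl group ends in a diethylamino group, and the other ends in the nitrogen of a piperidine ring. Carbon C1 of that piperidine bears the carbonyl carbon C4, whose nitrogen N3 belongs to a six-membered ring holding a sulfone.

`C1CN(S(=O)(c2ccc(S(=O)(=O)N(CC)CC)cc2)=O)C[C@@H:1]([CH2:2]1)[C:4]([N:3]1[CH2:6]CS(C[CH2:7]1)(=O)=O)=[O:5]`

The moving part is the link C4-N3 between the carbonyl and the sulfone-bearing ring. The motion is a turn about the carbon-nitrogen bond of a tertiary amide. Nitrogen N3 carries the ring arms C6 and C7, and C4 carries O5 and C1. The origin of the coordinates and energies is a neural network potential named OrbMol v2.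

The forecaster, with only the drawing and the motion in hand, began from the amide link: turning C4-N3 meant breaking the donation of the nitrogen lone pair into the carbonyl, and an ordinary dialkyl amide set the reference barrier. Two features were taken to lower that barrier. The sulfone sat beta to N3 on both arms and pulled electron density through C6 and C7, leaving the nitrogen a weaker donor and the partial double bond weaker too. The branched ring carbon C1 crowded whichever nitrogen methylene lay opposite O5 in the planar amide, and twisting relieved that strain, lifting the ground state relative to the saddle. The forecaster then judged that start and end differed only by swapping two constitutionally identical arms across the amide plane, mistakenly taken to be diastereotopic solely through the stereocentre at C1 (in the planar amide they differ by lying syn or anti to O5, with or without that centre), and, with the remote sulfonyl piperidine and the ring pucker as minor perturbations, placed the end a little above the start. At the saddle, the nitrogen was pictured pyramidalising and the bond losing its double-bond character, stretching to the length of a single bond from nitrogen to a carbonyl carbon.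

The potential stands in for ωB97M-V with def2-TZVPD. C4-N3 is 1.37 Å in the first minimum, 1.44 Å at the saddle point and 1.38 Å in the second minimum. The guess of 1.44 Å for the axis at the saddle point met the computed value. At the transition state the sum of the three bond angles at N3 comes to about 340°; it is 357° in the first minimum and 353° in the second minimum. Just one of the two paths over the top was computed. The side of O5 is held by C7 in the first minimum and by C6 in the second minimum. At the transition state both groups on N3 lean toward O5, one on each face of the carbonyl plane. In the first minimum the torsion O5-C4-N3-C7 is about -5°, at the saddle point 62°, in the second minimum about 150°. In the first minimum the torsion angle O5-C4-N3-C6 is about -165°, at the saddle point -69°, in the second minimum about 5°. C4-O5 passes from 1.22 Å through 1.21 Å at the saddle point to 1.22 Å, and C4-C1 passes from 1.52 Å in the first minimum to 1.51 Å at the transition state and to 1.53 Å in the second minimum. C1-C4 turns as well on the way, and the torsion angle C2-C1-C4-O5 runs from about 20° through 3° at the saddle point to about -60°. The scale is gas-phase electronic energy, from the starting form. The path holds a climb of 14.9 kcal/mol to the saddle point and a return barrier of 8.5 kcal/mol. The path was followed from one initial conformer. The guess for the barrier, 14.5 kcal/mol, lay 0.4 kcal/mol too low. Counted from the start, the final form is 6.4 kcal/mol higher. For end minus start the forecast came to 0.2 kcal/mol, 6.2 kcal/mol too low.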